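The reaction as drawn is `COC(=O)C[C:2]#[N+:4][S-:1].CNC(=O)[CH:6]=[CH2:3]>>CNC(=O)[C@H:6]1[S:1][N:4]=[C:2](CC(=O)OC)[CH2:3]1`. In the sulfur-containing molecule on the left, C2 carries a methylene group that links it to a methyl ester, and C2 stands in a triple bond to N4, which bears the formal positive charge; S1, bonded to N4, bears the formal negative charge and has no other substituent. In the other molecule on the left, C3 is the terminal methylene carbon of the double bond C3-C6, and C6 carries one hydrogen and the carbonyl carbon of a methylamide group. As drawn, from left to right, this step is a 1,3-dipolar cycloaddition of a nitrile sulfide to an alkene. The right side holds one molecule, `CNC(=O)[C@@H:6]1[CH2:3][C:2](CC(=O)OC)=[N:4][S:1]1`, a five-membered ring of C2, C3, C6, S1 and N4 with no formal charges. Two bonds are new on this side: C2-C3 joins the nitrile carbon to the methylene end of the alkene, and S1-C6 joins the sulfur to the carbon that bears the amide group. No bond is gone outright: C3-C6 drops to a single bond, and C2-N4, triple on the left, is drawn double in the ring. C6 is drawn as a stereocentre in the product. The geometries come from B3LYP-D3(BJ)/def2-SVP and stay the same at both levels; the comparison is of electronic energies in the gas phase; reaction energies are differences between the separate, relaxed molecules of the two sides. From M06-2X/def2-TZVP to ωB97M-V/def2-TZVP this step's reaction energy goes from -51.8 kcal/mol to -57.7 kcal/mol: a shift of -5.9 kcal/mol. Over 792 counted steps of this class, shifts run from -6.6 kcal/mol to -5.3 kcal/mol in eight cases of ten, with a median of -6.0 kcal/mol; this step is among those counted and lies inside that span. As to a further step of the class, the class's rule gives its reaction energy at ωB97M-V/def2-TZVP as the one at M06-2X/def2-TZVP less 6.0 kcal/mol, usually to within 0.7 kcal/mol, as far as that span reaches from the median; that margin is on the change of level alone. Worked on this step, -51.8 kcal/mol less 6.0 kcal/mol makes -57.8 kcal/mol, where ωB97M-V/def2-TZVP gives -57.7 kcal/mol; the difference, 0.1 kcal/mol, is inside the margin.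

How often such an estimate holds was counted on some computed cases of the class; for further cases it may hold less often.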